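B: Take `Cl[C:7][CH2:6]c1ccccn1>>Cl/[CH:7]=[CH:6]/c1ccccn1`: where between its two ends does the saddle point stand?

A: As drawn, from left to right, this step is a 1,2-shift of hydrogen in a singlet carbene. Read the left side closely. C7 carries chlorine and C6, and no hydrogen. C6 carries two hydrogens, one of them H6, and the pyridine ring, joined through the ring carbon next to nitrogen. On the right, C7 carries chlorine and the former H6, and C6 carries the ring and one hydrogen.

B: Which bonds have to change?

A: H6-C7 forms and H6-C6 breaks. C6 and C7 are directly bonded, so H6 moves between neighbours. C6-C7 rises to a double bond. Chlorine stays on C7 and the ring stays on C6, each on a reacting atom.

B: Then several things are open. Does the path pause at an intermediate? How stretched are the two bonds to H6 at the saddle point, and how far has each changed? Does charge shift between the carbons?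

A: Take the path itself. The path runs in one stage. For the two ends, the calculation has H6-C6 measuring 1.12 Å at the reactant end of the path and H6-C7 measuring 1.09 Å at the product end of the path. Between them, the optimised saddle point has 1.34 Å for H6-C7 and 1.29 Å for H6-C6 at the transition state.

B: Lengths of two different bonds are awkward to place. What do the bond orders say?

A: Bond orders are Wiberg bond orders in the IAO basis and charges are IAO charges, at B3LYP-D3(BJ)/def2-SVP. The saddle point carries an H6-C7 bond order of 0.43 at the transition state and an H6-C6 bond order of 0.47, beside a C6-C7 bond order of 1.42. H6-C7 has made 42% of its change in bond order, and H6-C6 has made 45% of its change in bond order. The step has a synchronicity of 0.97 at the transition state. On average the two forming and breaking bonds stand at 44% of their change in bond order at the transition state, and the saddle point is central.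

B: And the charges? Does H6 cross as a proton, or do its electrons cross with it? Which carbon takes up charge?

A: Compare a charge of -0.15 e on C7 at the reactant end of the path with a charge of -0.29 e on C7 at the transition state. Now compare a charge of -0.27 e on C6 at the reactant end of the path with a charge of -0.13 e on C6 at the transition state. The migrating atom itself goes from a charge of 0.19 e on H6 at the reactant end of the path to a charge of 0.25 e on H6 at the transition state.

B: How high is the climb to that saddle point?

A: For the energies, the level is ωB97X-D/def2-TZVP//B3LYP-D3(BJ)/def2-SVP in the gas phase, the energies are given in electronic energy and a barrier is counted from the minimum at the reactant end of the path, unless something else is named. The calculation gives a barrier of 9.1 kcal/mol at ωB97X-D/def2-TZVP//B3LYP-D3(BJ)/def2-SVP in the gas phase, in electronic energy, above the minimum at the reactant end of the path.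

B: And where does the step end?

A: It ends with a -60.6 kcal/mol reaction energy at ωB97X-D/def2-TZVP//B3LYP-D3(BJ)/def2-SVP in the gas phase, in electronic energy, between the minima at the two ends of the path.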